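`CC/[C:4](=[CH:3]\CCC[CH:7]=[CH2:8])[CH:2]=[CH2:1]`

Let us start with what the drawing gives us. C4 carries an ethyl group and shares a double bond with C3. C2 stands next to C4 and holds the terminal methylene carbon C1 through a second double bond. C3 carries a chain of three methylene groups that runs to C7, and C7 shares a double bond with the terminal methylene carbon C8. We write the step on the board as `CC/[C:4](=[CH:3]\CCC[CH:7]=[CH2:8])[CH:2]=[CH2:1]>>CC[C:4]1=[CH:2][CH2:1][CH2:8][C@@H:7]2CCC[C@H:3]21`.

The step drawn here, read from left to right, is an intramolecular Diels-Alder reaction.

Before we go on, we fix one term: by bond order is meant the Wiberg bond order in the IAO basis, by charge the IAO charge. In the drawing, C3-C7 forms and C1-C8 forms. C4-C2 rises to a double bond. C3-C4 drops to a single bond, C2-C1 drops to a single bond, and C7-C8 drops to a single bond. The product carries a five-membered ring fused to a six-membered ring. On the path we follow, the transition state has a trans ring fusion.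

What might we say with only these structures in hand? The forecaster reasoned that both new bonds would form in a single event through one transition state. It thought the ethyl group on C4 would help only slightly. It judged the alkene C7-C8 to be unactivated. It reasoned that the short tether would resist bringing the ends together. The forecaster inferred the height of the barrier from those points. The forecaster reasoned that the three-carbon tether would pull C3 and C7 close, so that C3-C7 would change before C1-C8. It judged that the transition state would sit central on the path.

Now we turn to the path itself, and the setting, unless another is named: electronic energy, B3LYP-D3(BJ)/def2-SVP, the gas phase, with a barrier measured from the minimum at the reactant end of the path.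

How many stages do we find? The blind forecast that the path would run in one stage holds: the path runs in one stage.

Where does the transition state lie? The transition state comes at 45% of the stretch of the path in which the bonds change.

We put our finger on C3-C7 and C1-C8 there: 45% of the way along the stretch of the path in which the bonds change, the electronic energy at B3LYP-D3(BJ)/def2-SVP in the gas phase lies 20.0 kcal/mol above the minimum at the reactant end of the path; C3-C7 measures 2.23 Å (bond order 0.35), C1-C8 measures 2.25 Å (0.38).

The climb comes out as a 24.9 kcal/mol barrier at ωB97M-V/def2-TZVP//B3LYP-D3(BJ)/def2-SVP in the gas phase, in electronic energy, above the minimum at the reactant end of the path. Beside it stands a 20.0 kcal/mol barrier at B3LYP-D3(BJ)/def2-SVP in the gas phase, in electronic energy, above the minimum at the reactant end of the path. The blind forecast of 26.0 kcal/mol for the barrier in electronic energy above the minimum at the reactant end of the path at B3LYP-D3(BJ)/def2-SVP in the gas phase proved 6.0 kcal/mol too high.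

How far have the two forming bonds come at the saddle point? The blind forecast that the transition state would be central does not hold: at the transition state the two forming bonds stand, on average, at 36% of their change in bond order; under 40% counts as early and over 60% as late, so it is early; the per cent of the stretch measures something else, the place on the way.

How do C3-C7 and C1-C8 compare with each other there? C1-C8 and C3-C7 are about equally far along at the transition state. We can also take each bond alone: C3-C7 reaches half of its change at 55% of the stretch of the path in which the bonds change, and C1-C8 reaches half of its change at 53% of that stretch. The sequence remains: the blind forecast that C3-C7 would change before C1-C8 along the path stays open: the calculation does not settle it.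

We stay with C3-C7 and C1-C8 on the far side of the saddle point: 74% of the way along the stretch of the path in which the bonds change, the electronic energy at B3LYP-D3(BJ)/def2-SVP in the gas phase lies 4.2 kcal/mol above the minimum at the reactant end of the path; C3-C7 measures 1.93 Å (bond order 0.75), C1-C8 measures 1.92 Å (0.82).

From the point at 74% of that stretch the energy has 40.3 kcal/mol yet to fall to the minimum at the product end of the path. The step as a whole carries a reaction energy of -36.1 kcal/mol at B3LYP-D3(BJ)/def2-SVP in the gas phase, in electronic energy, between the minima at the two ends of the path.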